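`C[S@:3](=O)[O:2][CH2:1][C:4]#[C:6]C1CCCC1`

Reading the groups off the drawing: S3 carries a methyl group and an unlabelled oxo oxygen besides O2, C1 is a methylene between O2 and C4, and C6 carries the cyclopentyl ring: `C[S@:3](=O)[O:2][CH2:1][C:4]#[C:6]C1CCCC1>>C[S@:3](=O)(=[O:2])[C:6](C1CCCC1)=[C:4]=[CH2:1]`.

As drawn, from left to right, this step is a [2,3] rearrangement of a propargyl sulfinate to an allenyl sulfone.

The left side is a sulfinate ester: S3 has single bonds to the methyl carbon and to O2, and O2 links it to the methylene C1. C1 is bonded to C4, and C4 and C6 are the two alkyne carbons. The right side is a sulfone: S3 has the methyl group, two oxo oxygens, one of them O2, and a bond to C6. C6, C4 and C1 make up the allene, with C4 as its middle carbon, C1 as a methylene end, and C6 as the end that carries both the cyclopentyl ring and the sulfonyl group. The new bond is C6-S3, and it joins the two ends of the chain S3, O2, C1, C4, C6, five atoms long. C1-O2 breaks, and O2 is then bonded to S3 alone. C4-C1 rises to a double bond, O2-S3 rises to a double bond, and C6-C4, a triple bond on the left, is a double bond on the right.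

Both levels are run on one set of geometries, from B3LYP-D3(BJ)/def2-SVP; each reaction energy is taken between the reactant and the product, each at its lowest located minimum; the energies are electronic, in the gas phase. The reaction energy of this step is -8.0 kcal/mol at M06-2X/def2-TZVP, -10.8 kcal/mol at ωB97M-V/def2-TZVP: a shift of -2.8 kcal/mol. Within the class, over 78 counted steps, the shift has its median at -3.1 kcal/mol; -3.6 kcal/mol to -2.5 kcal/mol holds eight of ten; this step, one of those counted, lies inside that span. For a further step of this class, the class's rule gives its reaction energy at ωB97M-V/def2-TZVP as the one at M06-2X/def2-TZVP less 3.1 kcal/mol, with a margin of 0.6 kcal/mol (how far the span above reaches from its median); that margin is on the change of level alone. This step by the rule: -8.0 kcal/mol less 3.1 kcal/mol comes to -11.1 kcal/mol, where ωB97M-V/def2-TZVP gives -10.8 kcal/mol, 0.3 kcal/mol away, inside the margin.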